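The two molecules are `CSc1ccco1` and `C=CC=O`, and the whole step is `CS[c:4]1o[cH:7][cH:5][cH:2]1.O=C[CH:6]=[CH2:3]>>CS[C@:4]12O[C@H:7]([CH:5]=[CH:2]1)[CH2:3][C@H:6]2C=O`. In the five-membered ring, C4 bears the methylthio group and is joined to the ring oxygen, as is C7, which bears only a hydrogen. In the enal, C6 bears the formyl group and C3 is the methylene end. C4-C6 forms and C7-C3 forms. C4-C2, C5-C7 and C6-C3 each drop to a single bond, and C2-C5 rises to a double bond. The reacting atoms form a ring of six at the transition state, which is exo, with the enal s-cis. The product `CS[C@:4]12[CH:2]=[CH:5][C@H:7]([CH2:3][C@H:6]1C=O)O2` has an oxygen bridge between C4 and C7.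

The forecaster reasoned that the furan gives up a real stabilization of its ring on reacting. It expected the sulfur lone pairs to make the ring a better partner and to ease the climb. The forecaster mistakenly thought that joining C4 to C6 pairs the two polarizations poorly, and that this would take back part of the benefit; the pairing is in fact the matched one, since the ring's nucleophilic end, C7, meets the enal's electrophilic end, C3. A fully substituted carbon at C4 was expected to add further cost. The forecaster concluded that the two new bonds should outweigh what the ring gives up.

A convention is needed for the energies: what follows is electronic energy at ωB97M-V/def2-TZVP on geometries from B3LYP-D3(BJ)/def2-SVP in the gas phase wherever nothing else is named, with each barrier counted from the separated molecules. The saddle point then lies at a barrier of 17.8 kcal/mol in electronic energy above the separated molecules at ωB97M-V/def2-TZVP//B3LYP-D3(BJ)/def2-SVP in the gas phase. On the height of the climb, the blind forecast of 21.0 kcal/mol for the barrier in electronic energy above the separated molecules at ωB97M-V/def2-TZVP//B3LYP-D3(BJ)/def2-SVP in the gas phase came out 3.2 kcal/mol too high. The blind forecast of -10.0 kcal/mol for the reaction energy in electronic energy between the separate, relaxed molecules of the two sides at ωB97M-V/def2-TZVP//B3LYP-D3(BJ)/def2-SVP in the gas phase came out 3.3 kcal/mol too high.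

The starting point of the count comes next. With the two partners already associated, the calculation yields a barrier of 20.4 kcal/mol in electronic energy above the complex of the two partners at ωB97M-V/def2-TZVP//B3LYP-D3(BJ)/def2-SVP in the gas phase. At the geometry's own level, counted from the complex of the two partners the barrier in electronic energy at B3LYP-D3(BJ)/def2-SVP in the gas phase is 5.9 kcal/mol higher than counted from the separated molecules. The depth of the complex is no sharp number here: in a double-zeta basis close partners borrow each other's basis functions, and that lowers both the complex and the transition state by a few kcal/mol against the separated molecules.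

Now the method on fixed structures: on the geometries optimised at B3LYP-D3(BJ)/def2-SVP, the saddle point's and those of the minima on both sides, the barrier in electronic energy above the separated molecules in the gas phase comes to 10.2 kcal/mol at B3LYP-D3(BJ)/def2-SVP, 20.1 kcal/mol at B3LYP/6-31G(d), 10.8 kcal/mol at B3LYP-D3(BJ)/6-31G(d), 11.1 kcal/mol at PBE0-D3(BJ)/def2-TZVP and 17.8 kcal/mol at ωB97M-V/def2-TZVP. Against the geometry's own level, in electronic energy in the gas phase, the change from B3LYP-D3(BJ)/def2-SVP to B3LYP/6-31G(d)//B3LYP-D3(BJ)/def2-SVP raises the barrier, counted from the separated molecules, by 9.9 kcal/mol. For the same functional with its correction kept, in electronic energy in the gas phase, the change from B3LYP-D3(BJ)/def2-SVP to B3LYP-D3(BJ)/6-31G(d)//B3LYP-D3(BJ)/def2-SVP moves the barrier, counted from the separated molecules, by 0.7 kcal/mol, which counts as about the same. With the other hybrid, in electronic energy in the gas phase, the change from B3LYP-D3(BJ)/def2-SVP to PBE0-D3(BJ)/def2-TZVP//B3LYP-D3(BJ)/def2-SVP moves the barrier, counted from the separated molecules, by 0.9 kcal/mol, which counts as about the same.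

The medium remains. For acetonitrile, going from the gas phase to the SMD (solvation model based on density) continuum model of acetonitrile at B3LYP-D3(BJ)/def2-SVP, in electronic energy, moves the barrier, counted from the separated molecules, by 0.7 kcal/mol, which counts as about the same. For toluene, going from the gas phase to the SMD (solvation model based on density) continuum model of toluene at B3LYP-D3(BJ)/def2-SVP, in electronic energy, moves the barrier, counted from the separated molecules, by 0.1 kcal/mol, which counts as about the same.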